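`C[N:5](C)[C@H:6](O)[N:9]=[C:2](N)N`

Start with what is drawn. C6 carries the hydroxyl group, one hydrogen, the dimethylamino nitrogen N5 and the nitrogen N9. N9 is double-bonded to C2, and C2 bears two amino groups. The step as drawn: `C[N:5](C)[C@H:6](O)[N:9]=[C:2](N)N>>C[N:5](C)[C:2](N)(N)/[N:9]=[CH:6]\O`.

So the dimethylamino group moves from C6 over to C2, with N9 sitting between the two carbons. N5-C2 forms and C6-N5 breaks. C2-N9 drops to a single bond and C6-N9 rises to a double bond. C2 ends up with three amino-type nitrogens plus N9, and C6 keeps its hydroxyl group and its hydrogen. At the transition state N5, C6, N9 and C2 form a ring of four atoms.

From the structures alone, what should happen? The forecaster reasoned that lone pairs on the oxygen and on N9 would help loosen C6-N5, so that bond should stretch first. It reasoned that two amino groups would make C2 a poor electrophile, and that N5-C2 should form only once N5 had largely detached. The forecaster concluded that the path would run in two stages, with the two fragments apart before the new bond closes. It reasoned that a saturated C2 with four nitrogens should cost energy, and that the transition state should therefore lie late. The forecaster judged that a shift through four atoms would suffer from poor orbital overlap, and that this should weigh on the barrier.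

Now the calculation, walked from the reactant end. What follows is electronic energy at B3LYP-D3(BJ)/def2-SVP in the gas phase wherever nothing else is named, with each barrier counted from the minimum at the reactant end of the path. The bond orders are of Wiberg's kind, in the IAO basis and the charges are IAO charges.

For N5-C2 and C6-N5, 1% into the stretch of the path in which the bonds change, the electronic energy at B3LYP-D3(BJ)/def2-SVP in the gas phase stands at 36.6 kcal/mol above the minimum at the reactant end of the path; N5-C2 is 2.33 Å long (bond order 0.04), C6-N5 is 1.50 Å long (0.92).

Do the bonds change together or one after the other? The blind forecast that C6-N5 would change before N5-C2 along the path does not hold: along the path C6-N5 lags behind N5-C2. N5-C2 is half changed at 41% of the stretch of the path in which the bonds change, and C6-N5 is half changed at 61% of that stretch. As for the profile, the blind forecast that the path would run in two stages does not hold: along the path the bonds change in one stage.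

Where does the transition state lie? The transition state comes at 61% of the stretch of the path in which the bonds change. The blind forecast that the transition state would be late holds: judged by how far the bond changes have come, the transition state is late.

The climb comes out as a barrier of 58.9 kcal/mol in electronic energy above the minimum at the reactant end of the path at B3LYP-D3(BJ)/def2-SVP in the gas phase. Beside it stands a barrier of 58.3 kcal/mol in electronic energy above the minimum at the reactant end of the path at ωB97M-V/def2-TZVP//B3LYP-D3(BJ)/def2-SVP in the gas phase. On the height, the blind forecast of 38.0 kcal/mol for the barrier in electronic energy above the minimum at the reactant end of the path at B3LYP-D3(BJ)/def2-SVP in the gas phase lies 20.9 kcal/mol under the calculated value.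

On N5-C2 and C6-N5 again, 61% into the stretch of the path in which the bonds change, the electronic energy at B3LYP-D3(BJ)/def2-SVP in the gas phase stands at 58.9 kcal/mol above the minimum at the reactant end of the path; N5-C2 is 1.70 Å long (bond order 0.69), C6-N5 is 1.89 Å long (0.50).

The point at 61% of that stretch is not the path's end: its energy stands 40.5 kcal/mol above the minimum at the product end of the path. The step carries a reaction energy in electronic energy between the minima at the two ends of the path at B3LYP-D3(BJ)/def2-SVP in the gas phase that comes to 18.4 kcal/mol.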